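`CC(C)(C)/[CH:6]=[CH:7]/C(=[OH+])[C:8](F)=[CH2:4]`

A tert-butyl group sits on C6 and a fluorine atom on C8 in the step `CC(C)(C)/[CH:6]=[CH:7]/C(=[OH+])[C:8](F)=[CH2:4]>>CC(C)(C)[C@H:6]1[CH2:4][C+:8](F)C(O)=[CH:7]1`. As drawn, from left to right, this step is a Nazarov cyclisation. The reactant `[CH2:4]=[C:8](F)C(=[OH+])/[CH:7]=[CH:6]/C(C)(C)C` is a ketone protonated on oxygen, and its formal positive charge stands on that oxygen. The carbonyl carbon carries two alkenyl arms. One arm begins at C7, which is bonded directly to the carbonyl carbon, and ends at C6, which holds one hydrogen beside the tert-butyl group; the double bond C7-C6 is drawn trans. The other arm begins at C8, which bears the fluorine and is bonded directly to the carbonyl carbon, and ends at C4, a methylene end with no further substituent. The five carbons C4, C8, the carbonyl carbon, C7 and C6 form an open chain, with the fluorine on the atom next to one terminus and the tert-butyl group on the other terminus itself. In this step C4-C6 forms and joins the two termini. C4-C8 drops to a single bond, and C7-C6 drops to a single bond. The product `CC(C)(C)[C@@H:6]1[CH:7]=C(O)[C+:8](F)[CH2:4]1` is a five-membered carbocycle, closed by the new bond C4-C6. In it C6 is a stereocentre, drawn with one configuration, and C8 bears the fluorine and the formal positive charge. The former carbonyl carbon bears a hydroxyl group and a ring double bond to C7. Gas phase, electronic energies, barriers from the reactant at its lowest located minimum; the geometries come from B3LYP-D3(BJ)/def2-SVP. -2.7 kcal/mol: by so much this step's barrier moves from B3LYP/def2-SVP, 24.8 kcal/mol, to B3LYP-D3(BJ)/def2-SVP, 22.1 kcal/mol. Eight of ten of the 130 steps of its class computed alike show a move between -2.3 kcal/mol and -0.6 kcal/mol, with a median of -1.5 kcal/mol: this step lies under the lower end of that span. A next step of this class computed alike: its barrier at B3LYP/def2-SVP plus the class's median, give or take 0.9 kcal/mol, is what to expect at B3LYP-D3(BJ)/def2-SVP: it held in eight of ten or more of these steps. On this step itself 24.8 kcal/mol with the median added gives 23.3 kcal/mol, 1.2 kcal/mol from the 22.1 kcal/mol at B3LYP-D3(BJ)/def2-SVP: outside that allowance; without the median added the miss is 2.7 kcal/mol; this step is itself among the 130 steps counted.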